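Start from the drawing of `[H]/N=[C:1](/C/[C:3](N)=[C:8](/C)N)[NH2:2]`. C1 is the amidine carbon: it carries an imine nitrogen by a double bond, the amino nitrogen N2, and a methylene group. That methylene links C1 to C3. C3 bears an amino group and is double-bonded to C8, and C8 bears a methyl group and another amino group.

Now the product, `[H]/N=[C:1]1/C[C@:3]1(N)[C:8](C)(N)[NH2:2]`. C1, the methylene carbon and C3 sit in a three-membered ring, and the imine nitrogen stays double-bonded to C1, outside that ring. N2 has left C1 and is now on C8, so C8 ends up with a methyl group and two amino groups.

Bookkeeping from the two drawings: C3-C1 forms, C8-N2 forms, C1-N2 breaks, and C3-C8 drops to a single bond. At the saddle point the reacting atoms C1, C3, C8 and N2 form a ring of four atoms. In effect the amino group N2 migrates from C1 to C8 in the same step in which the small carbon ring closes.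

The saddle point and the minima on both sides were optimised at B3LYP-D3(BJ)/def2-SVP in the gas phase; every other level here is a single point on those structures.

Questions to keep open. How high is the barrier at the level of the geometries? What do the other two levels give for it? How big is the part of the dispersion term?

Convention for these notes: unless something else is named, an energy here is an electronic energy at B3LYP-D3(BJ)/def2-SVP in the gas phase, and a barrier is counted from the minimum at the reactant end of the path.

For the barriers, with the saddle point and the minima on both sides kept as optimised at B3LYP-D3(BJ)/def2-SVP, the barrier in electronic energy above the minimum at the reactant end of the path in the gas phase comes to 78.1 kcal/mol at B3LYP-D3(BJ)/def2-SVP, 79.3 kcal/mol at B3LYP/def2-SVP and 77.2 kcal/mol at M06-2X/def2-TZVP.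

The reaction energies get their own paragraph, same order of levels. At the level of the geometries the calculation has a reaction energy in electronic energy between the minima at the two ends of the path at B3LYP-D3(BJ)/def2-SVP in the gas phase that comes to 35.3 kcal/mol. With the dispersion term left out there is a reaction energy in electronic energy between the minima at the two ends of the path at B3LYP/def2-SVP//B3LYP-D3(BJ)/def2-SVP in the gas phase that comes to 36.5 kcal/mol. The third level yields a reaction energy in electronic energy between the minima at the two ends of the path at M06-2X/def2-TZVP//B3LYP-D3(BJ)/def2-SVP in the gas phase that comes to 31.8 kcal/mol.

Now the shifts in the barrier. On the dispersion term: at B3LYP-D3(BJ)/def2-SVP, in electronic energy, the D3(BJ) dispersion term lowers the barrier, counted from the minimum at the reactant end of the path, by 1.2 kcal/mol. On the third level: in electronic energy in the gas phase, the change from B3LYP-D3(BJ)/def2-SVP to M06-2X/def2-TZVP//B3LYP-D3(BJ)/def2-SVP moves the barrier, counted from the minimum at the reactant end of the path, by 0.9 kcal/mol, which counts as about the same.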